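The question is how high the barrier of the step `[O:6]=[CH2:8].C=[N:4][N:2](C)N>>C=[N:4][O:6][CH2:8][N:2](C)N` lies and what its transition state looks like.

The forecaster could see the structures, the bonds that change, the level, the medium and what was asked; it could see no number of the calculation. Partner A is `[CH2:8]=[O:6]`, which bears O6 and C8, and partner B is `C=[N:4][N:2](C)N`, which bears N2 and N4. Partner A is a bare carbonyl compound: C8 carries two hydrogens and is doubly bonded to O6. Partner B is an open chain: N2 carries a methyl group and an amino group and is bonded to N4, and N4 is doubly bonded to a methylene carbon. The drawing gives the changes: C8-N2 forms, O6-N4 forms, N2-N4 breaks and C8-O6 drops to a single bond. In the product, the methylene carbon stays on N4, N4 is bonded to O6, O6 to C8, and C8 to N2, which keeps its methyl and amino groups. C8, O6, N4 and N2 are the reacting atoms, and at the transition state they form a ring of four atoms.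

The forecaster pictured one four-centre arrangement in which all the bond changes would happen together. It reasoned that N2 would act as the nucleophile and push its lone pair into C8. The forecaster thought that the methyl and amino groups would make N2 a reasonably good nucleophile. It also reasoned, mistakenly, that the electrons of the breaking nitrogen-nitrogen bond would be relayed onto N4, and that N4 would then bond to oxygen as the carbonyl pi electrons collected there; in such a scheme the nitrogen-nitrogen pair must instead stay with N2, and O6 supplies the pair for the bond to N4. The forecaster argued that the cramped geometry and the poor orbital alignment for attack at both ends of the carbonyl would push the barrier above that of a simple amine addition to a carbonyl, and that the weak nitrogen-nitrogen bond would soften it. The forecaster judged the exchange of bonds to be roughly balanced in energy, so the transition state should sit near the middle of the path with both new bonds partly formed. It reasoned that attack at the carbonyl carbon would lead and give the shorter of the two new bonds, while the nitrogen-oxygen bond would stay longer because the electrons would reach oxygen slightly later.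

The answer now goes through the geometry and then the energy. The calculation sets C8-N2 at 1.42 Å at the product end of the path beside C8-N2 at 1.49 Å at the transition state. The forecast of 1.90 Å for C8-N2 is 0.41 Å longer than the calculated value. For the new bond at O6, the optimised geometries carry O6-N4 at 1.38 Å at the product end of the path beside O6-N4 at 2.13 Å at the transition state. The forecast of 2.00 Å for O6-N4 is 0.13 Å shorter than the calculated value and counts as a hit. For the nitrogen-nitrogen bond, the path has N2-N4 at 1.36 Å at the reactant end of the path and N2-N4 at 2.12 Å at the transition state.

The charges are IAO charges and the bond orders are of Wiberg's kind, in the IAO basis, at B3LYP-D3(BJ)/def2-SVP. At the saddle point, the three bonds named so far show a bond order of 0.88 for C8-N2 at the transition state, a bond order of 0.36 for O6-N4 and a bond order of 0.39 for N2-N4. The carbonyl bond stands beside them with a bond order of 1.16 for C8-O6. C8-N2 has made 81% of its change in bond order, and O6-N4 has made 35% of its change in bond order. N2-N4 has made 65% of its change in bond order. On average the three forming and breaking bonds stand at 61% of their change in bond order. The blind forecast that the transition state would be central does not hold: this is a late transition state.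

The energies remain. The level is ωB97M-V/def2-TZVP//B3LYP-D3(BJ)/def2-SVP in the gas phase and the energies are given in electronic energy, unless something else is named; a barrier is counted from the complex of the two partners. The frontier orbitals of partner A are the HOMO of partner A at -7.4 eV at B3LYP-D3(BJ)/def2-SVP and the LUMO of partner A at -1.3 eV at B3LYP-D3(BJ)/def2-SVP. Those of partner B are the HOMO of partner B at -6.0 eV at B3LYP-D3(BJ)/def2-SVP and the LUMO of partner B at 0.2 eV at B3LYP-D3(BJ)/def2-SVP. The gap from the HOMO of partner B to the LUMO of partner A at B3LYP-D3(BJ)/def2-SVP, 4.8 eV, is smaller than the gap from the HOMO of partner A to the LUMO of partner B at B3LYP-D3(BJ)/def2-SVP, 7.6 eV. Bending each molecule into its transition-state shape carries a price, and the electronic distortion energy of partner B at B3LYP-D3(BJ)/def2-SVP in the gas phase, 56.6 kcal/mol, is larger than that of partner A, 28.6 kcal/mol. The 28.6 kcal/mol of electronic energy to distort partner A, the 56.6 kcal/mol of electronic energy to distort partner B and the electronic interaction energy of -35.1 kcal/mol between them add up to the barrier of 50.1 kcal/mol in electronic energy above the separated molecules at B3LYP-D3(BJ)/def2-SVP in the gas phase. Between the two ends of the path lies a reaction energy of 2.7 kcal/mol in electronic energy between the minima at the two ends of the path at ωB97M-V/def2-TZVP//B3LYP-D3(BJ)/def2-SVP in the gas phase. The answer to the question about the climb is a barrier of 65.5 kcal/mol in electronic energy above the complex of the two partners at ωB97M-V/def2-TZVP//B3LYP-D3(BJ)/def2-SVP in the gas phase. The blind forecast of 38.0 kcal/mol for the barrier in electronic energy above the complex of the two partners at ωB97M-V/def2-TZVP//B3LYP-D3(BJ)/def2-SVP in the gas phase lies 27.5 kcal/mol under the calculated value.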